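Let us put the two structures side by side, `O=[CH:5]CC(O)[C:4](=O)[CH2:7]O` on the left and `O=[C:5](CC(O)[CH:4]=O)[CH2:7]O` on the right, and begin where the forecaster began. The forecaster pictured a double exchange between two carbonyl carbons, with a hydrogen and a carbon fragment expected to migrate in opposite directions. The forecaster reasoned that each migrating atom would be bound partly to one carbonyl carbon and partly to the other.

On the height of the climb, the forecaster argued that the step should have no driving force to help it. It reasoned that both sides carry the same kinds of groups, so the overall change should be close to thermoneutral. The forecaster thought the carbonyl oxygens could not take part, so that the whole reorganisation would have to be done by the sigma bonds alone. It reasoned that an uncatalysed hydride-type shift between carbonyl carbons should be costly already, and that coupling it to an alkyl migration should make it costlier still.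

On the look of the saddle point, the forecaster inferred from that expected thermoneutrality and from the symmetric exchange that the transition state should sit midway. It expected a hydrogen bridge close to symmetric, with the contact to C5 expected to be the shorter one, because the forecaster thought of C5 as the carbon that becomes more substituted.

Now we read the drawing ourselves. H5 sits on the aldehyde carbon C5, and C7 is the hydroxymethyl carbon on the ketone carbon C4. C5-H5 breaks and C7-C4 breaks, while C4-H5 forms and C7-C5 forms. At the transition state the reacting atoms C5, H5, C4 and C7 make a ring of four atoms.

We start with the hydrogen. In the optimised structures we find a C5-H5 distance of 1.12 Å at the reactant end of the path, and then a C5-H5 distance of 1.34 Å at the transition state. For this breaking bond, the forecast of 1.36 Å for C5-H5 is 0.02 Å longer than the calculated value and counts as a hit. On the other side of the bridge the saddle point has a C4-H5 distance of 1.38 Å. The forecast of 1.42 Å for C4-H5 is 0.04 Å longer than the calculated value and counts as a hit.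

The carbon bridge comes next. The geometry there shows a C7-C5 distance of 2.10 Å and a C7-C4 distance of 2.17 Å.

How far has each bond come? A word on the bookkeeping: the bond orders are of Wiberg's kind, in the IAO basis and the charges are IAO charges. For the hydrogen pair, C5-H5 stands at 52% of its change in bond order at the transition state, and C4-H5 stands at 45% of its change in bond order. For the carbon pair, C7-C4 stands at 70% of its change in bond order, and C7-C5 stands at 40% of its change in bond order. Over the whole ring, the four forming and breaking bonds have made 52% of their change in bond order on average. As to where the saddle point lies, the blind forecast that the transition state would be central holds: the saddle point is central.

That leaves the energy, and one convention goes on the board: energies are given in electronic energy at B3LYP-D3(BJ)/def2-SVP in the gas phase, unless something else is named, and a barrier is counted from the minimum at the reactant end of the path. Between the two ends we have a reaction energy in electronic energy between the minima at the two ends of the path at B3LYP-D3(BJ)/def2-SVP in the gas phase that comes to 7.3 kcal/mol. At this level the step is more uphill than the nearly thermoneutral change that the forecaster expected. For the climb itself the calculation gives a barrier of 81.5 kcal/mol in electronic energy above the minimum at the reactant end of the path at B3LYP-D3(BJ)/def2-SVP in the gas phase. Against that number, the blind forecast of 58.0 kcal/mol for the barrier in electronic energy above the minimum at the reactant end of the path at B3LYP-D3(BJ)/def2-SVP in the gas phase lies 23.5 kcal/mol under the calculated value.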